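`C1CC1[C:9]([CH:2]=[CH2:1])=[CH2:6].[CH2:7]=[CH2:5]`

Two new bonds have to be made, C1-C7 and C6-C5. They join the two ends of the diene `[CH2:1]=[CH:2][C:9](=[CH2:6])C1CC1` to the two carbons of ethene, `[CH2:7]=[CH2:5]`. In the same step C1-C2, C9-C6 and C7-C5 each drop to a single bond, and C2-C9 rises to a double bond. The product is the cyclohexene `[CH:2]1=[C:9](C2CC2)[CH2:6][CH2:5][CH2:7][CH2:1]1`, which still carries its cyclopropyl group on C9. At the transition state the reacting atoms form a ring of six.

How high is the climb to that saddle point? And which number is meant when somebody quotes the barrier? A convention comes before any value: the level is ωB97M-V/def2-TZVP//B3LYP-D3(BJ)/def2-SVP in the gas phase and the energies are given in electronic energy, unless something else is named; a barrier is counted from the separated molecules.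

On that footing the calculation gives a 22.2 kcal/mol barrier in electronic energy above the separated molecules at ωB97M-V/def2-TZVP//B3LYP-D3(BJ)/def2-SVP in the gas phase. This is the bare number, and the corrections come on top of it one at a time.

The vibrations of the molecules enter next: going from electronic energy to electronic energy with zero-point energy at B3LYP-D3(BJ)/def2-SVP in the gas phase raises the barrier, counted from the separated molecules, by 2.1 kcal/mol. The saddle point then stands at a 24.4 kcal/mol barrier in electronic energy with zero-point energy above the separated molecules at ωB97M-V/def2-TZVP//B3LYP-D3(BJ)/def2-SVP in the gas phase. As for the thermal part, going from electronic energy to enthalpy at B3LYP-D3(BJ)/def2-SVP in the gas phase moves the barrier, counted from the separated molecules, by 1.0 kcal/mol, which counts as about the same. What happens when two molecules becoming one is counted in free energy? Here going from electronic energy to free energy (harmonic, 1 atm) at B3LYP-D3(BJ)/def2-SVP in the gas phase raises the barrier, counted from the separated molecules, by 13.3 kcal/mol. The result is a 35.5 kcal/mol barrier in free energy (harmonic, 1 atm) above the separated molecules at ωB97M-V/def2-TZVP//B3LYP-D3(BJ)/def2-SVP in the gas phase.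

That value treats every vibration as a harmonic oscillator. The treatment after Grimme places the entropy of each vibration between that of a harmonic oscillator and that of a free rotor, closer to the rotor the softer the vibration is, while zero-point energy and enthalpy stay harmonic. With it the same saddle point shows a 35.8 kcal/mol barrier in free energy (low modes after Grimme, 1 atm) above the separated molecules at ωB97M-V/def2-TZVP//B3LYP-D3(BJ)/def2-SVP in the gas phase.

The last choice is the standard state. With the corrected low modes the calculation has a 33.9 kcal/mol barrier in free energy (low modes after Grimme, 1 M) above the separated molecules at ωB97M-V/def2-TZVP//B3LYP-D3(BJ)/def2-SVP in the gas phase. With the plain harmonic treatment the step comes out with a 33.6 kcal/mol barrier in free energy (harmonic, 1 M) above the separated molecules at ωB97M-V/def2-TZVP//B3LYP-D3(BJ)/def2-SVP in the gas phase.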